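`C[C:3](C)=[C:4](O)/[C:9](C)=[C:5](/C)O`

We have one bond to make here, C5-C3, and three bonds whose order has to shift, in the reaction on the board: `C[C:3](C)=[C:4](O)/[C:9](C)=[C:5](/C)O>>C[C:3]1(C)[C:4](O)=[C:9](C)[C:5]1(C)O`. C4-C3 drops to a single bond, C5-C9 drops to a single bond, and C4-C9 rises to a double bond. No atom loses a neighbour that it has on the left, and no hydrogen moves.

Let us read the chain on the left slowly. It runs C3, C4, C9, C5. C3 carries two methyl groups, C4 a hydroxyl group, C9 one methyl group, and C5 a methyl group and a hydroxyl group. So this is a diene with C3 and C5 as its two ends, and each end bears two substituents. The new bond joins those two ends, so a ring closes. On the right, the same four carbons make up a four-membered ring, with its one double bond between C4 and C9.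

That leaves us several things to ask. How many stages does the path have? What does the distance between C3 and C5 look like on the way? Where along the path does the transition state lie, and how high is it? Where does the product end stand against the reactant end?

We need two conventions for the numbers. Throughout, energies are given in electronic energy at B3LYP-D3(BJ)/def2-SVP in the gas phase, unless something else is named, and a barrier is counted from the minimum at the reactant end of the path. For bonds, the bond orders are of Wiberg's kind, in the IAO basis.

Let us take the profile as a whole. The path has a single stage.

Now we watch the two chain ends. For those two carbons, 25% into the stretch of the path in which the bonds change, the electronic energy at B3LYP-D3(BJ)/def2-SVP in the gas phase stands at 34.9 kcal/mol above the minimum at the reactant end of the path; C5-C3 is 2.68 Å long (bond order 0.13).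

Next we turn to the top of the profile. Where do we find it? The transition state comes at 62% of the stretch of the path in which the bonds change, and judged by how far the bond changes have come, the transition state is central. How high is it? The climb comes out as a barrier of 46.0 kcal/mol in electronic energy above the minimum at the reactant end of the path at B3LYP-D3(BJ)/def2-SVP in the gas phase. Beside it we set a barrier of 48.0 kcal/mol in electronic energy above the minimum at the reactant end of the path at ωB97M-V/def2-TZVP//B3LYP-D3(BJ)/def2-SVP in the gas phase.

And where on the path does the new bond reach its midpoint? C5-C3 is half changed at 64% of the stretch of the path in which the bonds change.

Beyond the top of the profile, we look once more at the atoms C3 and C5: 98% into the stretch of the path in which the bonds change, the electronic energy at B3LYP-D3(BJ)/def2-SVP in the gas phase stands at 29.1 kcal/mol above the minimum at the reactant end of the path; C5-C3 is 1.74 Å long (bond order 0.84). At 98% of that stretch the path is not yet at its end: the energy there lies 18.9 kcal/mol above the minimum at the product end of the path. For the step, the calculation finds a reaction energy in electronic energy between the minima at the two ends of the path at B3LYP-D3(BJ)/def2-SVP in the gas phase that comes to 10.2 kcal/mol.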